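Student: If I only have the drawn structures of this four-membered ring closure, how high a barrier and what kind of saddle point come out of the calculation, set against a guess made by eye?

Tutor: Let us begin with the forecaster's first thought. The forecaster reasoned that a thermal four-centre closure between a carbonyl group and an alkene should be electronically disfavoured. It reasoned that both partners would have to distort considerably, so that the saddle point should lie high in energy.

Here is what anyone can read off the drawing. The reactants are `O[C:4](O)=[O:1]` and `C[C:8](N)=[CH2:9]`, and the product is `C[C:8]1(N)[C:4](O)(O)[O:1][CH2:9]1`. C8-C4 forms and C9-O1 forms, so a ring of four atoms closes. C8-C9 drops to a single bond, and C4-O1 drops to a single bond. C8 carries the methyl and the amino group, and C4 carries two hydroxyl groups.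

Next came the substituents. The forecaster thought that the amino group would make C9 the nucleophilic carbon, while that atom was expected to bond to an oxygen the forecaster judged electron-rich. The forecaster argued that this mismatch should shut out a strongly polarised approach, and that the help the amino group could offer would be wasted. It reasoned that the two hydroxyl groups should damp the electrophilic character of C4, which would add to the cost. For the position of the saddle point, the forecaster held that the product should lie above the reactants, so that the transition state should look like the product. For the distances, the forecaster expected the carbon-oxygen contact to be the tighter of the two, since it thought that bonds to oxygen would close at closer range.

Now the calculation, geometry before energy. It gives C8-C4 at 1.99 Å and C9-O1 at 1.98 Å at the transition state. Before any bond order, a word on definitions: the charges are IAO charges and the bond orders are of Wiberg's kind, in the IAO basis, at B3LYP-D3(BJ)/def2-SVP on the data set's geometries. On how far each forming bond has come: C8-C4 stands at 43% of its change in bond order at the transition state, and C9-O1 stands at 36% of its change in bond order. Set side by side, the bond order of C8-C4 at the transition state, 0.39, and that of C9-O1, 0.34, are about the same. The two bonds of the former double bonds show a bond order of 1.25 for C8-C9 at the transition state and a bond order of 1.21 for C4-O1. The calculation also gives a synchronicity of 0.91 at the transition state.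

The question of height needs a convention: what follows is electronic energy at B3LYP-D3/TZVP in the gas phase wherever nothing else is named, with each barrier counted from the separate reactants, each as the data set optimised it on its own. The energies are the RGD1 data set's own, at B3LYP-D3/TZVP; the set assigned the saddle point to this reaction with a trained classifier and reports no path followed from it at a DFT level; bond orders and charges are ours, at B3LYP-D3(BJ)/def2-SVP on the data set's geometries. For the forward direction the calculation gives a barrier of 59.1 kcal/mol in electronic energy at B3LYP-D3/TZVP in the gas phase (above the separate reactants, each as the data set optimised it on its own). Between the two sides it gives a reaction energy of 7.7 kcal/mol in electronic energy at B3LYP-D3/TZVP in the gas phase (between the molecules of the two sides, each as the data set optimised it on its own). For the way back it gives a reverse barrier of 51.4 kcal/mol in electronic energy at B3LYP-D3/TZVP in the gas phase (above the product as the data set optimised it on its own).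

Now the verdicts, item by item. On the height: the blind forecast of 42.0 kcal/mol for the barrier in electronic energy at B3LYP-D3/TZVP in the gas phase (above the separate reactants, each as the data set optimised it on its own) came out 17.1 kcal/mol too low. On the carbon-carbon distance: the blind forecast of 2.05 Å for C8-C4 at the transition state came out 0.06 Å too long, which counts as a hit. On the carbon-oxygen distance: the forecast of 1.95 Å for C9-O1 came out 0.03 Å too short, which counts as a hit. On the position of the saddle point: the blind forecast that the transition state would be late does not hold: the saddle point is early.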